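`CO[C:6]1=[CH:4][C@@H:8]2[C:1](=O)[O:10][C@H:3]1[C:11](OC)=[C:7]2C`

Start with the two bridgehead carbons, C3 and C8, in this reaction: `CO[C:6]1=[CH:4][C@@H:8]2[C:1](=O)[O:10][C@H:3]1[C:11](OC)=[C:7]2C>>CO[c:6]1[cH:4][cH:8][c:7](C)[c:11](OC)[cH:3]1.O=[C:1]=[O:10]`. As drawn, from left to right, this step is a retro-Diels-Alder loss of carbon dioxide from the bicyclic adduct of a 2-pyrone and an alkyne. What sits on C3? You find one hydrogen, the ring oxygen O10, and two carbons, C6 and C11, each of which carries a methoxy group. And what sits on C8? You find one hydrogen, the carbonyl carbon C1, the carbon C4, which bears a hydrogen, and the carbon C7, which bears a methyl group. C3 and C8 are also the two stereocentres of the reactant as drawn, and the product has none.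

So the reactant is a bicycle with three bridges between C3 and C8. One bridge is C4 and C6, joined by a double bond. The second is C7 and C11, also joined by a double bond. The third is C1 and O10, where C1 carries the carbonyl oxygen. Take away that third bridge and you have a ring of six carbons: C3, C6, C4, C8, C7 and C11.

Which bonds have to go? Two bonds break, C8-C1 and C3-O10, and they are the two bonds that tie the third bridge to the ring. No new pair of atoms becomes bonded in this step; every other change is a change of order on a bond that is already there. C1 and O10 leave with the carbonyl oxygen as carbon dioxide, and O10-C1 rises to a double bond. In the ring, C8-C4, C8-C7, C6-C3 and C3-C11 each gain double-bond character, and C4-C6 and C7-C11, the two double bonds of the reactant, become two of the six bonds of a new benzene ring. What do C3 and C8 bear now? Each keeps its hydrogen and holds no bridge.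

B3LYP-D3(BJ)/def2-SVP for energies, geometries and harmonic frequencies alike, an ideal gas at 298.15 K and 1 atm; in this class one molecule passes through the saddle point, and barriers count from the reactant at its lowest located minimum. Added here are the changes in zero-point energy and thermal enthalpy and the entropy term, which is minus the temperature times the change in entropy. In electronic energy 16.2 kcal/mol, in free energy 14.6 kcal/mol: this reaction's correction comes to -1.6 kcal/mol. 163 reactions of the class are counted: their median correction is -1.9 kcal/mol, and four of five run from -2.2 kcal/mol to -1.5 kcal/mol; here it lies inside that range. Taking 1.9 kcal/mol off the electronic barrier of each of these reactions gave the one in free energy to within 0.4 kcal/mol in at least four cases in five: the margin to keep. What the median correction gives here, 14.3 kcal/mol, misses the computed 14.6 kcal/mol by 0.3 kcal/mol: inside the margin.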